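Which groups stand at the reacting atoms? In `Br[C:7]([CH:2]=[CH2:4])=[CH2:3]` a bromine sits on C7, an inner carbon of the chain C4, C2, C7, C3, and C3 and C4 are methylene ends. In `O=C[C:9](F)=[CH2:8]` C9 carries a fluorine and a formyl group, and C8 is a methylene end. The step as drawn is `Br[C:7]([CH:2]=[CH2:4])=[CH2:3].O=C[C:9](F)=[CH2:8]>>O=C[C@:9]1(F)[CH2:4][CH:2]=[C:7](Br)[CH2:3][CH2:8]1`.

The step drawn here, read from left to right, is a Diels-Alder reaction.

Which bonds change? Two bonds form, C4-C9 and C3-C8, and the product `O=C[C@:9]1(F)[CH2:4][CH:2]=[C:7](Br)[CH2:3][CH2:8]1` has a ring of six atoms. C2-C7 rises to a double bond, while C4-C2, C7-C3 and C9-C8 each drop to a single bond. The transition state in the calculation is endo, and its reacting atoms form a ring of six.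

What might one expect from the structures? The forecaster reasoned that the formyl group would pull electron density out of the C9-C8 double bond and that the orbital match would be good. It reasoned that the bromine would polarise the diene and make C4 the more nucleophilic end, which is probably mistaken, as bromine on C7 is a weak pi donor that should favour C3. The forecaster judged that the barrier should be that of an activated dienophile meeting a simple substituted diene. For the reaction energy, the forecaster reasoned that three pi bonds would become two new sigma bonds and one pi bond. It expected fluorine to be better placed on a saturated carbon than on an alkene carbon, so the step should release a little more energy than the unsubstituted case.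

How high is the barrier? Energies are given in electronic energy at ωB97M-V/def2-TZVP//B3LYP-D3(BJ)/def2-SVP in the gas phase and a barrier is counted from the separated molecules, unless something else is named. The calculation arrives at a barrier that comes to 17.2 kcal/mol in electronic energy above the separated molecules at ωB97M-V/def2-TZVP//B3LYP-D3(BJ)/def2-SVP in the gas phase. The blind forecast of 17.5 kcal/mol for the barrier in electronic energy above the separated molecules at ωB97M-V/def2-TZVP//B3LYP-D3(BJ)/def2-SVP in the gas phase came out 0.3 kcal/mol too high, which counts as a hit.

What happens to this number on the same geometries at other levels? With the saddle point and the minima on both sides kept as optimised at B3LYP-D3(BJ)/def2-SVP, the barrier in electronic energy above the separated molecules in the gas phase comes to 9.1 kcal/mol at B3LYP-D3(BJ)/def2-SVP, 8.4 kcal/mol at B3LYP-D3(BJ)/6-31G(d), 12.7 kcal/mol at M06-2X/6-31G(d), 15.9 kcal/mol at M06-2X/def2-TZVP and 17.2 kcal/mol at ωB97M-V/def2-TZVP. The first comparison concerns the basis set within one functional: set against B3LYP-D3(BJ)/def2-SVP, B3LYP-D3(BJ)/6-31G(d)//B3LYP-D3(BJ)/def2-SVP moves the barrier, counted from the separated molecules, by 0.7 kcal/mol: the two values count as about the same; both barriers are in electronic energy in the gas phase. Next, set against B3LYP-D3(BJ)/def2-SVP, M06-2X/6-31G(d)//B3LYP-D3(BJ)/def2-SVP raises the barrier, counted from the separated molecules, by 3.6 kcal/mol; both barriers are in electronic energy in the gas phase. The third comparison stands on its own: set against B3LYP-D3(BJ)/def2-SVP, M06-2X/def2-TZVP//B3LYP-D3(BJ)/def2-SVP raises the barrier, counted from the separated molecules, by 6.8 kcal/mol; both barriers are in electronic energy in the gas phase.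

Where does the step lead? The path ends with a -48.8 kcal/mol reaction energy in electronic energy between the minima at the two ends of the path at ωB97M-V/def2-TZVP//B3LYP-D3(BJ)/def2-SVP in the gas phase. The same path has a -45.2 kcal/mol reaction energy in electronic energy between the minima at the two ends of the path at B3LYP-D3(BJ)/def2-SVP in the gas phase. Then there is a -50.7 kcal/mol reaction energy in electronic energy between the separate, relaxed molecules of the two sides at ωB97M-V/def2-TZVP//B3LYP-D3(BJ)/def2-SVP in the gas phase. The blind forecast of -42.0 kcal/mol for the reaction energy in electronic energy between the separate, relaxed molecules of the two sides at ωB97M-V/def2-TZVP//B3LYP-D3(BJ)/def2-SVP in the gas phase came out 8.7 kcal/mol too high.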